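`O=[C:3]1[C@@H:5]2[CH:4]=[C:10](C(F)(F)F)[C@H:8]([O:2]1)[CH:7]=[C:11]2c1cccs1`

A trifluoromethyl group stands on C10 and a thiophene ring, bound through the carbon next to its sulfur, stands on C11 in the step as drawn, `O=[C:3]1[C@@H:5]2[CH:4]=[C:10](C(F)(F)F)[C@H:8]([O:2]1)[CH:7]=[C:11]2c1cccs1>>O=[C:3]=[O:2].FC(F)(F)[c:10]1[cH:4][cH:5][c:11](-c2cccs2)[cH:7][cH:8]1`.

As drawn, from left to right, this step is a retro-Diels-Alder loss of carbon dioxide from the bicyclic adduct of a 2-pyrone and an alkyne.

What is the molecule on the left? Three bridges, each of two atoms, join the bridgehead carbons C5 and C8. One bridge is the double bond C4-C10, a second is the double bond between C11 and C7, and the third is the ester bridge of C3 and O2. C3 is a carbonyl carbon bound to C5 and O2, and O2 links C3 to C8.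

What sits at the two carbons that lose a bond? C5 and C8 each carry one hydrogen, and both are stereocentres as drawn. C5 has the thiophene-bearing C11 as a neighbour, and C8 has the trifluoromethyl-bearing C10.

What stands on the right? There are two molecules. One is carbon dioxide, made of C3, its carbonyl oxygen and O2. The other is a benzene ring of the six carbons C10, C4, C5, C11, C7 and C8, with the trifluoromethyl group and the thiophene ring opposite each other across the ring.

Which bonds are gone? C5-C3 breaks and C8-O2 breaks.

Which bonds are new? No two atoms unbonded on the left are joined on the right. O2-C3 rises to a double bond. C5-C4, C5-C11, C10-C8 and C8-C7, drawn single on the left, gain double-bond character as bonds of the benzene ring. C4-C10 and C11-C7, drawn double on the left, are bonds of that ring on the right.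

By reaction energy is meant the difference between the separate, relaxed molecules of the two sides; both levels are run on one set of geometries, from B3LYP-D3(BJ)/def2-SVP; all energies are electronic energies in the gas phase.

From B3LYP/def2-SVP to B3LYP-D3(BJ)/def2-SVP this step's reaction energy goes from -52.5 kcal/mol to -46.8 kcal/mol: a shift of +5.7 kcal/mol.

Among the 367 steps counted for this class, the same change of level shifts the reaction energy by +5.7 kcal/mol in the median, by +5.4 kcal/mol to +6.4 kcal/mol in eight of ten; this step is among those counted and lies inside that span.

As to a further step of the class, the class's rule gives its reaction energy at B3LYP-D3(BJ)/def2-SVP as the one at B3LYP/def2-SVP plus 5.7 kcal/mol; the margin is 0.7 kcal/mol (how far the span above reaches from its median); what the margin covers is the shift's spread among the counted steps, not the error of either level.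

On this step -52.5 kcal/mol plus 5.7 kcal/mol gives -46.8 kcal/mol, which is the value computed at B3LYP-D3(BJ)/def2-SVP to the tenth.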